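Start with the groups on the reacting atoms. In `[CH2:9]=[N+:3]([O-:2])c1ccccc1` the nitrogen N3 carries a phenyl ring and a formal positive charge. It is bonded to the oxygen O2, which carries a formal negative charge, and by a double bond to the methylene carbon C9. In `[CH2:6]=[CH:4]OC` the carbon C4 carries a methoxy group, and C6 is the methylene end of the double bond. The step as drawn is `c1ccc([N+:3](=[CH2:9])[O-:2])cc1.CO[CH:4]=[CH2:6]>>CO[C@@H:4]1[CH2:9][N:3](c2ccccc2)[O:2][CH2:6]1`. The step drawn here, read from left to right, is a 1,3-dipolar cycloaddition of a nitrone to an alkene. Two bonds form, C9-C4 and O2-C6. In the drawing, C9-N3 and C4-C6 each drop to a single bond, and the product is a five-membered ring with the phenyl group still on N3 and the methoxy group still on C4. The transition state treated here is the exo one, with methoxy as the reference group.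

From the structures one would expect the nitrone to lose some conjugation with the phenyl ring and the alkene to twist slightly. The forecaster reasoned that the polar matching of the two partners would compensate for this, but it was probably mistaken to see a match here, since the drawn orientation joins their two nucleophilic ends, O2 and C6. It thought the methoxy group would lower the barrier relative to a plain alkene. For the energy of the whole step, the forecaster reasoned that two pi bonds would give way to two sigma bonds, one carbon-carbon and one carbon-oxygen. It expected the lost nitrone conjugation and the weak nitrogen-oxygen single bond left in the ring to limit the gain. The forecaster concluded that the step should be clearly downhill in electronic energy.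

How high is the barrier, then? Unless the sentence names something else, read every energy as electronic energy at ωB97M-V/def2-TZVP on geometries from B3LYP-D3(BJ)/def2-SVP in the gas phase and every barrier as measured from the separated molecules. The calculation finds a 15.9 kcal/mol barrier in electronic energy above the separated molecules at ωB97M-V/def2-TZVP//B3LYP-D3(BJ)/def2-SVP in the gas phase. The blind forecast of 14.0 kcal/mol for the barrier in electronic energy above the separated molecules at ωB97M-V/def2-TZVP//B3LYP-D3(BJ)/def2-SVP in the gas phase was 1.9 kcal/mol too low, which counts as a hit.

That figure is only the first rung of a ladder of energies for one and the same saddle point. Adding zero-point energy leads to a 17.3 kcal/mol barrier in electronic energy with zero-point energy above the separated molecules at ωB97M-V/def2-TZVP//B3LYP-D3(BJ)/def2-SVP in the gas phase. The next rung is the heat of activation, the heat taken up at constant pressure on going from the reactants to the transition state, with thermal energy and the pressure-volume term included. In enthalpy the saddle point stands at a 16.6 kcal/mol barrier in enthalpy above the separated molecules at ωB97M-V/def2-TZVP//B3LYP-D3(BJ)/def2-SVP in the gas phase. The barrier, counted from the separated molecules, moves by 0.7 kcal/mol when enthalpy takes the place of electronic energy at B3LYP-D3(BJ)/def2-SVP in the gas phase: the two values count as about the same.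

The step to free energy is another matter. The harmonic treatment brings a 29.9 kcal/mol barrier in free energy (harmonic, 1 atm) above the separated molecules at ωB97M-V/def2-TZVP//B3LYP-D3(BJ)/def2-SVP in the gas phase. The barrier, counted from the separated molecules, rises by 14.0 kcal/mol when free energy (harmonic, 1 atm) takes the place of electronic energy at B3LYP-D3(BJ)/def2-SVP in the gas phase. Treating the low modes after Grimme brings a 30.6 kcal/mol barrier in free energy (low modes after Grimme, 1 atm) above the separated molecules at ωB97M-V/def2-TZVP//B3LYP-D3(BJ)/def2-SVP in the gas phase. The change of standard state then yields a 28.0 kcal/mol barrier in free energy (harmonic, 1 M) above the separated molecules at ωB97M-V/def2-TZVP//B3LYP-D3(BJ)/def2-SVP in the gas phase and a 28.7 kcal/mol barrier in free energy (low modes after Grimme, 1 M) above the separated molecules at ωB97M-V/def2-TZVP//B3LYP-D3(BJ)/def2-SVP in the gas phase.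

The path ends in the ring. The single-point energies give a -27.6 kcal/mol reaction energy in electronic energy between the minima at the two ends of the path at ωB97M-V/def2-TZVP//B3LYP-D3(BJ)/def2-SVP in the gas phase. The geometry method alone gives a -22.6 kcal/mol reaction energy in electronic energy between the minima at the two ends of the path at B3LYP-D3(BJ)/def2-SVP in the gas phase. The two sides as separate molecules give a -34.1 kcal/mol reaction energy in electronic energy between the separate, relaxed molecules of the two sides at ωB97M-V/def2-TZVP//B3LYP-D3(BJ)/def2-SVP in the gas phase. The blind forecast of -26.0 kcal/mol for the reaction energy in electronic energy between the separate, relaxed molecules of the two sides at ωB97M-V/def2-TZVP//B3LYP-D3(BJ)/def2-SVP in the gas phase was 8.1 kcal/mol too high.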